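What is the barrier for the loss of dinitrogen from `CC[C@@]1(C)C[C@@H:6]2[CH:1]=[N:2][C@@:3]1(C)[N:4]=[N:7]2`, and how does the number vary with the way it is counted and with the method?

C3 carries a methyl group and is bonded to N2, N4 and a quaternary carbon that bears an ethyl and a methyl group. C6 carries one hydrogen and is bonded to N7, C1 and a methylene group. C3 and C6 are bridgeheads joined by three two-atom bridges: the saturated carbon pair, the pair C1 and N2, and the pair N4 and N7. C3-N4 and N7-C6 break, N4-N7 becomes the triple bond of `N#N`, C3-N2 and C6-C1 each rise to a double bond, and C1-N2 drops to a single bond, which gives `CC[C@@]1(C)CC=CN=C1C`.

The forecaster reasoned that the nitrogen triple bond and the conjugation expected in the product should drive this extrusion. It reasoned that two carbon-nitrogen bonds would have to stretch at once, and that the developing conjugation should ease the climb. The alkyl groups should change the barrier only mildly.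

To attach numbers to the step, energies are given in electronic energy at ωB97M-V/def2-TZVP//B3LYP-D3(BJ)/def2-SVP in the gas phase, unless something else is named, and a barrier is counted from the reactant at its lowest located minimum. The saddle point stands at a barrier in electronic energy above the reactant at its lowest located minimum at ωB97M-V/def2-TZVP//B3LYP-D3(BJ)/def2-SVP in the gas phase that comes to 10.1 kcal/mol. For the barrier, the blind forecast of 29.0 kcal/mol for the barrier in electronic energy above the reactant at its lowest located minimum at ωB97M-V/def2-TZVP//B3LYP-D3(BJ)/def2-SVP in the gas phase lies 18.9 kcal/mol over the calculated value. Between the two sides of the reaction, the calculation finds a -35.0 kcal/mol reaction energy in electronic energy between the separate, relaxed molecules of the two sides at ωB97M-V/def2-TZVP//B3LYP-D3(BJ)/def2-SVP in the gas phase. The blind forecast of -42.0 kcal/mol for the reaction energy in electronic energy between the separate, relaxed molecules of the two sides at ωB97M-V/def2-TZVP//B3LYP-D3(BJ)/def2-SVP in the gas phase lies 7.0 kcal/mol under the calculated value.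

The minimum at the reactant end of the path offers a starting point of its own, and from there the count gives a barrier in electronic energy above the minimum at the reactant end of the path at ωB97M-V/def2-TZVP//B3LYP-D3(BJ)/def2-SVP in the gas phase that comes to 10.1 kcal/mol.

Turning to the method, on the geometries optimised at B3LYP-D3(BJ)/def2-SVP, the saddle point's and those of the minima on both sides, the barrier in electronic energy above the reactant at its lowest located minimum in the gas phase comes to 6.9 kcal/mol at B3LYP-D3(BJ)/def2-SVP, 6.5 kcal/mol at B3LYP/6-31G(d), 9.0 kcal/mol at M06-2X/6-311+G(d,p), 10.3 kcal/mol at ωB97X-D/def2-TZVP and 10.1 kcal/mol at ωB97M-V/def2-TZVP. Set against the level of the geometries, going from B3LYP-D3(BJ)/def2-SVP to B3LYP/6-31G(d)//B3LYP-D3(BJ)/def2-SVP, in electronic energy in the gas phase, moves the barrier, counted from the reactant at its lowest located minimum, by 0.5 kcal/mol, which counts as about the same. The same reference serves for two further levels: going from B3LYP-D3(BJ)/def2-SVP to M06-2X/6-311+G(d,p)//B3LYP-D3(BJ)/def2-SVP, in electronic energy in the gas phase, raises the barrier, counted from the reactant at its lowest located minimum, by 2.0 kcal/mol, and going from B3LYP-D3(BJ)/def2-SVP to ωB97X-D/def2-TZVP//B3LYP-D3(BJ)/def2-SVP, in electronic energy in the gas phase, raises the barrier, counted from the reactant at its lowest located minimum, by 3.4 kcal/mol.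

The surrounding medium is the remaining question. Going from the gas phase to a conductor-like polarizable continuum model of acetonitrile at B3LYP-D3(BJ)/def2-SVP, in electronic energy, raises the barrier, counted from the reactant at its lowest located minimum, by 1.8 kcal/mol, and going from the gas phase to the SMD (solvation model based on density) continuum model of acetonitrile at B3LYP-D3(BJ)/def2-SVP, in electronic energy, raises the barrier, counted from the reactant at its lowest located minimum, by 2.2 kcal/mol. Two continuum models of a second solvent complete the set: going from the gas phase to a conductor-like polarizable continuum model of toluene at B3LYP-D3(BJ)/def2-SVP, in electronic energy, moves the barrier, counted from the reactant at its lowest located minimum, by 1.0 kcal/mol, which counts as about the same, and going from the gas phase to the SMD (solvation model based on density) continuum model of toluene at B3LYP-D3(BJ)/def2-SVP, in electronic energy, raises the barrier, counted from the reactant at its lowest located minimum, by 1.1 kcal/mol.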